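The ring of atoms in which the bonds change can be traced on the labels of the drawn reaction, `C[Si](C)(C)[C:4]([CH:8]=[CH2:6])=[CH2:1].FC(F)[CH:5]=[O:3]>>C[Si](C)(C)[C:4]1=[CH:8][CH2:6][C@H:5](C(F)F)[O:3][CH2:1]1`. C1, C4, C8, C6, C5 and O3 are the reacting atoms, and at the saddle point they form a ring of six atoms. The transition state is exo, with the difluoromethyl group as the reference group.

Which bonds have to change? In the diene `[CH2:6]=[CH:8][C:4](=[CH2:1])[Si](C)(C)C`, C4 carries the trimethylsilyl group and is bonded to two carbons: C1, a methylene end, and C8, which is bonded to the methylene end C6. In `[O:3]=[CH:5]C(F)F`, C5 carries the difluoromethyl group and a double bond to O3. Two bonds form: C6-C5 and C1-O3. C5-O3 drops to a single bond, and so do C6-C8 and C4-C1, while C8-C4 rises to a double bond. The product `C[Si](C)(C)C1=CC[C@H](C(F)F)OC1` is a ring of six atoms as drawn, with oxygen as one of its members. As drawn, from left to right, this step is a hetero-Diels-Alder reaction of a diene with a heterodienophile.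

Where was this saddle point found, and how high does it lie? The saddle point and the minima on both sides were optimised at B3LYP-D3(BJ)/def2-SVP, and every other level below is a single point on those structures. The level is B3LYP-D3(BJ)/def2-SVP in the gas phase, the energies are given in electronic energy and a barrier is counted from the separated molecules, unless something else is named. The step faces a barrier of 11.1 kcal/mol above the separated molecules, in electronic energy at B3LYP-D3(BJ)/def2-SVP in the gas phase. Beside it stands a -36.4 kcal/mol reaction energy between the separate, relaxed molecules of the two sides, in electronic energy at B3LYP-D3(BJ)/def2-SVP in the gas phase.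

What comes out with another functional on the same basis set? The level to ask is PBE0-D3(BJ)/def2-SVP. The calculation gives a barrier of 9.2 kcal/mol above the separated molecules, in electronic energy at PBE0-D3(BJ)/def2-SVP//B3LYP-D3(BJ)/def2-SVP in the gas phase. The two sides are separated by a -45.5 kcal/mol reaction energy between the separate, relaxed molecules of the two sides, in electronic energy at PBE0-D3(BJ)/def2-SVP//B3LYP-D3(BJ)/def2-SVP in the gas phase. With B3LYP-D3(BJ)/def2-SVP as the reference, PBE0-D3(BJ)/def2-SVP//B3LYP-D3(BJ)/def2-SVP gives a barrier, counted from the separated molecules, that is 1.9 kcal/mol lower, in electronic energy in the gas phase.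

And with that functional on another basis set? The level to ask now is PBE0-D3(BJ)/def2-TZVP. Its saddle point lies at a barrier of 13.2 kcal/mol above the separated molecules, in electronic energy at PBE0-D3(BJ)/def2-TZVP//B3LYP-D3(BJ)/def2-SVP in the gas phase. For the whole step there is a -39.7 kcal/mol reaction energy between the separate, relaxed molecules of the two sides, in electronic energy at PBE0-D3(BJ)/def2-TZVP//B3LYP-D3(BJ)/def2-SVP in the gas phase. With B3LYP-D3(BJ)/def2-SVP as the reference, PBE0-D3(BJ)/def2-TZVP//B3LYP-D3(BJ)/def2-SVP gives a barrier, counted from the separated molecules, that is 2.1 kcal/mol higher, in electronic energy in the gas phase.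

Two further levels share this basis set, and each has a functional of its own. What does M06-2X/def2-TZVP give? The step here has a barrier of 17.8 kcal/mol above the separated molecules, in electronic energy at M06-2X/def2-TZVP//B3LYP-D3(BJ)/def2-SVP in the gas phase. Its two sides stand apart by a -37.2 kcal/mol reaction energy between the separate, relaxed molecules of the two sides, in electronic energy at M06-2X/def2-TZVP//B3LYP-D3(BJ)/def2-SVP in the gas phase. With B3LYP-D3(BJ)/def2-SVP as the reference, M06-2X/def2-TZVP//B3LYP-D3(BJ)/def2-SVP gives a barrier, counted from the separated molecules, that is 6.7 kcal/mol higher, in electronic energy in the gas phase.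

One level remains: what does ωB97M-V/def2-TZVP give? Computed for the saddle point is a barrier of 18.1 kcal/mol above the separated molecules, in electronic energy at ωB97M-V/def2-TZVP//B3LYP-D3(BJ)/def2-SVP in the gas phase. With it comes a -36.3 kcal/mol reaction energy between the separate, relaxed molecules of the two sides, in electronic energy at ωB97M-V/def2-TZVP//B3LYP-D3(BJ)/def2-SVP in the gas phase. With B3LYP-D3(BJ)/def2-SVP as the reference, ωB97M-V/def2-TZVP//B3LYP-D3(BJ)/def2-SVP gives a barrier, counted from the separated molecules, that is 7.0 kcal/mol higher, in electronic energy in the gas phase.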